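`CO[C:3](=[CH2:9])[O:1][CH2:2][C:7]#[C:8]c1cccc(F)c1`

Which quantity changes along with the barrier when only the group on C8 is swapped?

I start from one member, drawn with its labels: `CO[C:3](=[CH2:9])[O:1][CH2:2][C:7]#[C:8]c1cccc(F)c1>>CO[C:3]([CH2:9][C:8](c1cccc(F)c1)=[C:7]=[CH2:2])=[O:1]`.

I read the connections. C9 is the methylene end, bonded to C3. C3 also bears O1 and a methoxy group. O1 is bonded to C2, C2 to C7, and C7 is triply bonded to C8. Now the changes. The C9-C8 bond forms. The O1-C2 bond breaks. C3-O1 rises to a double bond, and C9-C3 drops to a single bond. C2-C7 rises to a double bond, and C7-C8 drops to a double bond. I count the atoms in the loop: O1, C2, C7, C8, C9, C3. The reacting atoms form a ring of six atoms at the transition state. All eight members share this ring and these two bonds.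

What differs? Only the group on C8, and C8 is itself a reacting atom. I sort the members by what is drawn. Four carry a benzene ring with its substituent meta to C8: the 3-fluorophenyl, 3-chlorophenyl, 3-(trifluoromethyl)phenyl and 3-cyanophenyl members. Two carry it para to C8: the 4-cyanophenyl and 4-fluorophenyl members. The 2-methoxyphenyl member `[CH2:9]=[C:3](OC)[O:1][CH2:2][C:7]#[C:8]c1ccccc1OC` carries its methoxy group ortho to C8. The cyclopentyl member `[CH2:9]=[C:3](OC)[O:1][CH2:2][C:7]#[C:8]C1CCCC1` carries a saturated five-membered ring on C8.

Now the barriers. I fix my convention: unless something else is named, barriers are counted from the reactant at its lowest located minimum and given in electronic energy, in the gas phase, at ωB97M-V/def2-TZVP//B3LYP-D3(BJ)/def2-SVP. I take the members in pairs. From the meta group I begin with two halogens, and the barrier in electronic energy above the reactant at its lowest located minimum at ωB97M-V/def2-TZVP//B3LYP-D3(BJ)/def2-SVP in the gas phase for the 3-fluorophenyl member, 27.0 kcal/mol, is higher than that for the 3-chlorophenyl member, 25.4 kcal/mol. I move to the two remaining meta members: the barrier in electronic energy above the reactant at its lowest located minimum at ωB97M-V/def2-TZVP//B3LYP-D3(BJ)/def2-SVP in the gas phase for the 3-cyanophenyl member, 25.2 kcal/mol, is lower than that for the 3-(trifluoromethyl)phenyl member, 26.8 kcal/mol. Next I put the para pair side by side, and the barrier in electronic energy above the reactant at its lowest located minimum at ωB97M-V/def2-TZVP//B3LYP-D3(BJ)/def2-SVP in the gas phase for the 4-fluorophenyl member, 25.6 kcal/mol, is lower than that for the 4-cyanophenyl member, 26.8 kcal/mol. That leaves the ortho case and the saturated ring, where the barrier in electronic energy above the reactant at its lowest located minimum at ωB97M-V/def2-TZVP//B3LYP-D3(BJ)/def2-SVP in the gas phase for the cyclopentyl member, 26.3 kcal/mol, and that for the 2-methoxyphenyl member, 26.7 kcal/mol, are about the same. Over all eight, I note a range of 1.8 kcal/mol between the lowest and the highest value of the barrier in electronic energy above the reactant at its lowest located minimum at ωB97M-V/def2-TZVP//B3LYP-D3(BJ)/def2-SVP in the gas phase in the series.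

Next I turn to the bonds at the saddle point. I settle the terms: by bond order is meant the Wiberg bond order in the IAO basis, by charge the IAO charge, at B3LYP-D3(BJ)/def2-SVP. Where on the path does the saddle point stand? The transition state is early in all eight members. How evenly do the two drawn bond changes run? I check three members in turn. At the transition state of the 3-(trifluoromethyl)phenyl member, O1-C2 and C9-C8 are about equally far along, and I note a synchronicity of 0.97 at the transition state of the 3-(trifluoromethyl)phenyl member. I go on to the ortho case: at the transition state of the 2-methoxyphenyl member, O1-C2 is further along than C9-C8. That structure has a synchronicity of 0.68 at the transition state of the 2-methoxyphenyl member. My third check is a para member, where O1-C2 is further along than C9-C8 at the transition state of the 4-fluorophenyl member. Beside that clause I set a synchronicity of 0.76 at the transition state of the 4-fluorophenyl member.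

I turn to the energy of the whole step, keeping my pairs. The two halogen members come in with a reaction energy for the 3-fluorophenyl member of -38.2 kcal/mol in electronic energy between the reactant and the product, each at its lowest located minimum at ωB97M-V/def2-TZVP//B3LYP-D3(BJ)/def2-SVP in the gas phase and a reaction energy for the 3-chlorophenyl member of -39.9 kcal/mol in electronic energy between the reactant and the product, each at its lowest located minimum at ωB97M-V/def2-TZVP//B3LYP-D3(BJ)/def2-SVP in the gas phase. The other meta pair has a reaction energy for the 3-(trifluoromethyl)phenyl member of -38.7 kcal/mol in electronic energy between the reactant and the product, each at its lowest located minimum at ωB97M-V/def2-TZVP//B3LYP-D3(BJ)/def2-SVP in the gas phase and a reaction energy for the 3-cyanophenyl member of -40.3 kcal/mol in electronic energy between the reactant and the product, each at its lowest located minimum at ωB97M-V/def2-TZVP//B3LYP-D3(BJ)/def2-SVP in the gas phase. On the para side I write down a reaction energy for the 4-cyanophenyl member of -38.7 kcal/mol in electronic energy between the reactant and the product, each at its lowest located minimum at ωB97M-V/def2-TZVP//B3LYP-D3(BJ)/def2-SVP in the gas phase and a reaction energy for the 4-fluorophenyl member of -39.7 kcal/mol in electronic energy between the reactant and the product, each at its lowest located minimum at ωB97M-V/def2-TZVP//B3LYP-D3(BJ)/def2-SVP in the gas phase. My final pair brings a reaction energy for the cyclopentyl member of -37.0 kcal/mol in electronic energy between the reactant and the product, each at its lowest located minimum at ωB97M-V/def2-TZVP//B3LYP-D3(BJ)/def2-SVP in the gas phase and a reaction energy for the 2-methoxyphenyl member of -38.0 kcal/mol in electronic energy between the reactant and the product, each at its lowest located minimum at ωB97M-V/def2-TZVP//B3LYP-D3(BJ)/def2-SVP in the gas phase.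

Does the reaction energy go along with the barrier here?

Among the eight members, in every pair that differs in both, the lower barrier in electronic energy above the reactant at its lowest located minimum at ωB97M-V/def2-TZVP//B3LYP-D3(BJ)/def2-SVP in the gas phase goes with the lower reaction energy between the reactant and the product, each at its lowest located minimum; in two further pairs the barrier differs though the reaction energy does not.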